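What sits around the reacting atoms? The first reactant, `[NH:6]=[CH2:9]`, is an imine whose carbon C9 is a bare methylene end and whose nitrogen N6 carries one hydrogen. In the second, `[H]/N=[C:4](/C)[O:5]C`, C4 is the carbon of another carbon-nitrogen double bond; it bears a methyl group and the oxygen O5, which carries a methyl group of its own.

Which bonds have to change to reach `[H]/N=[C:4](/C)[CH2:9][NH:6][O:5]C`? C9-C4 forms, N6-O5 forms and C4-O5 breaks. C9-N6 drops to a single bond. In the product C9 and N6 stand between C4 and O5. The reacting atoms C4, O5, N6 and C9 make up a four-membered ring at the saddle point.

What would one expect from the structures alone? The forecaster reasoned that a four-centre exchange of a sigma bond against a pi bond has no favourable orbital arrangement and should be very costly. It reasoned that the polarity is mismatched too, because oxygen would have to bond to the nitrogen end while two electrophilic carbons would have to join. The forecaster thought that the methoxy group must leave C4 before it can reach N6, so C4-O5 should be strongly stretched at the saddle point. The new N6-O5 contact was expected to be long there, since lone pairs on both atoms should repel each other. The forecaster concluded that the breaking of C4-O5 should be further along than the making of N6-O5.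

The energies are electronic energies at B3LYP-D3/TZVP in the gas phase, each side as the set optimised it, each molecule on its own: the energies and the saddle point come from the RGD1 data set, which assigned the saddle point to this reaction with a trained classifier and reports no path followed from it at a DFT level. Ours are the bond orders (Wiberg, IAO basis) and the IAO charges, at B3LYP-D3(BJ)/def2-SVP on the set's geometries.

How long are the three bonds in the ring? The optimised saddle point has C9-C4 at 1.90 Å and N6-O5 at 1.98 Å and C4-O5 at 1.90 Å at the transition state. For the new bond to nitrogen, the forecast of 1.95 Å for N6-O5 came out 0.03 Å too short, which counts as a hit. The forecast of 2.10 Å for C4-O5 came out 0.20 Å too long.

How far has each bond come? In shares of the bond-order change, C4-O5 stands at 59% of its change in bond order, and N6-O5 stands at 44% of its change in bond order. The third bond completes the set: C9-C4 stands at 53% of its change in bond order. Now the pair at oxygen: the blind forecast that C4-O5 would be further along than N6-O5 at the transition state has the numbers leaning in its favour: they put C4-O5 ahead, though not by enough on every measure for a firm call.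

Where does the saddle point stand between the two sides? The three forming and breaking bonds have made 52% of their change in bond order on average at the transition state, and the transition state is central.

How high is the climb? The calculation finds an 81.3 kcal/mol barrier above the separate reactants. The blind forecast of 100.0 kcal/mol for the barrier came out 18.7 kcal/mol too high.

How do the two sides compare? Between reactants and product lies a 20.1 kcal/mol reaction energy. The way back has a reverse barrier of 61.2 kcal/mol above the product.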